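`CC(C)(C)[C@H:8]([CH:3]=[CH2:4])[O:7][C:9](C(Cl)(Cl)Cl)=[NH:5]`

You have two bonds to deal with here: N5-C4 has to be made and O7-C8 has to be broken, in this reaction: `CC(C)(C)[C@H:8]([CH:3]=[CH2:4])[O:7][C:9](C(Cl)(Cl)Cl)=[NH:5]>>CC(C)(C)/[CH:8]=[CH:3]\[CH2:4][NH:5][C:9](C(Cl)(Cl)Cl)=[O:7]`. The step drawn here, read from left to right, is a [3,3]-sigmatropic rearrangement of an allylic imidate to an amide (the Overman type).

What do you start from? The reactant is an imidate: O7 links C8 to C9, and C9 carries a trichloromethyl group and a double bond to N5, which bears one hydrogen. What sits on C8? It holds O7, one hydrogen, a tert-butyl group and C3, and it is a stereocentre, drawn with one defined configuration. C3 is joined by a double bond to C4, a methylene end.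

And what do you end with? The product is an amide: N5 links C4 to C9 and bears one hydrogen, and O7 is the carbonyl oxygen on C9. C9-O7 rises to a double bond, and N5-C9 drops to a single bond. In the carbon chain, C3-C4 drops to a single bond, and C8-C3 rises to a double bond. That double bond is drawn cis, with the tert-butyl group on C8 and C4 on C3 on the same side. Is C8 still a stereocentre? No: it is an alkene carbon with one hydrogen.

Both levels are run on one set of geometries, from B3LYP-D3(BJ)/def2-SVP; each reaction energy is taken between the reactant and the product, each at its lowest located minimum; the comparison is of electronic energies in the gas phase. For this step the calculation gives a reaction energy of -12.8 kcal/mol at B3LYP-D3(BJ)/def2-SVP and of -13.4 kcal/mol at B3LYP-D3(BJ)/def2-TZVP: a shift of -0.6 kcal/mol. For this class (279 counted steps), the same change of level shifts the reaction energy by +1.6 kcal/mol in the median, by +0.6 kcal/mol to +2.5 kcal/mol in eight of ten; this step, one of those counted, lies under that span. For a further step in this class, add 1.6 kcal/mol to the value at B3LYP-D3(BJ)/def2-SVP, and the result estimates that step's reaction energy at B3LYP-D3(BJ)/def2-TZVP; 1.0 kcal/mol is the margin, as far as that span reaches from the median; such a margin covers the move from one level to the other and says nothing of the error left at the second. Worked on this step, -12.8 kcal/mol plus 1.6 kcal/mol makes -11.2 kcal/mol, against -13.4 kcal/mol at B3LYP-D3(BJ)/def2-TZVP; the two values lie 2.2 kcal/mol apart, outside the margin.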